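`Fc1ccccc1[C:5]#[N+:9][S-:1].CS[CH:2]=[CH2:4]>>CS[C@@H:2]1[C:5](c2ccccc2F)=[N:9][S:1][CH2:4]1`

`C1CC([C:5]#[N+:9][S-:1])C1.CS[CH:2]=[CH2:4]>>CS[C@@H:2]1[C:5](C2CCC2)=[N:9][S:1][CH2:4]1`

The two reactions drawn here belong to one class: read from left to right, each is a 1,3-dipolar cycloaddition of a nitrile sulfide to an alkene.

One swap separates the two drawings: the group on C5 is 2-fluorophenyl in the 2-fluorophenyl member and cyclobutyl in the cyclobutyl member. The first is a benzene ring with a fluorine on the ring carbon next to the point of attachment; the second is a saturated four-membered carbon ring attached through one of its carbons. Everything else is common to both. The nitrile sulfide is the chain C5, N9, S1: C5 has a triple bond to the positively charged N9, and N9 carries the negatively charged terminal S1. The partner is methyl vinyl sulfide, with the methylthio group on C2 and C4 as the methylene end of the alkene. In both reactions two bonds form, C5-C2 and S1-C4, and none breaks. C5-N9 drops to a double bond, and C2-C4 drops to a single bond. The swapped group sits directly on a reacting atom: C5 is one end of the nitrile sulfide and takes on a new bond. Each product is a five-membered ring of three carbons, one nitrogen and one sulfur. Around it the atoms run C2, C5, N9, S1, C4, and C2 is a stereocentre.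

No structure is optimised anew for the other kind of energy: geometries and harmonic frequencies are those of B3LYP-D3(BJ)/def2-SVP; a barrier means, for both members, the height above the separated molecules; the barriers are given at B3LYP-D3(BJ)/def2-SVP, in the gas phase, all of them; which barrier is the lower is said only for gaps over 1.0 kcal/mol; the zero-point-corrected energy is the electronic energy plus the zero-point energy of the harmonic vibrations.

The 2-fluorophenyl member comes to a barrier of 6.1 kcal/mol in electronic energy, the cyclobutyl member to one of 5.0 kcal/mol: the cyclobutyl member has the lower barrier, by 1.1 kcal/mol.

In the zero-point-corrected energy the calculation gives 7.0 kcal/mol for the 2-fluorophenyl member and 5.7 kcal/mol for the cyclobutyl member; between the two lies a gap of 1.3 kcal/mol, the cyclobutyl member being the lower.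

Going from electronic energy to the zero-point-corrected energy, the barrier of the 2-fluorophenyl member moves by +0.9 kcal/mol, that of the cyclobutyl member by +0.7 kcal/mol; taken as the cyclobutyl member's barrier less the 2-fluorophenyl member's, the gap is -1.1 kcal/mol in electronic energy and -1.3 kcal/mol in the zero-point-corrected energy, a move of 0.2 kcal/mol.

Taking the counted pairs of the class together, 522 pairs of 364 reactions, the same change of the kind of energy moves a barrier by 1.1 kcal/mol in the median and a pair's gap by 0.1 kcal/mol, sizes without sign; eight of ten gaps move by 0.3 kcal/mol or less; of the 284 pairs whose gap is called in electronic energy, the order in the zero-point-corrected energy is the same in 270, the reverse in none and too close to call in 14; the count takes in this pair too.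

When a further pair of the class is taken up, take the gap in electronic energy as the estimate of the gap in the zero-point-corrected energy, usually to within 0.3 kcal/mol; a barrier by itself moves by 1.1 kcal/mol in the median, at least twice as far as a gap (0.1 kcal/mol); these numbers leave aside how near the harmonic treatment comes to the truth.

Worked on this pair: a move of 0.2 kcal/mol, within the allowance of 0.3 kcal/mol; the cyclobutyl member has the lower barrier in electronic energy and in the zero-point-corrected energy alike: the order holds.

How often such an estimate holds was counted on some computed cases of the class; for further cases it may hold less often.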